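What can be read off the drawings before anything is computed? In `CC(C)(C)[CH:6]=[N+:2]=[N-:9]` a tert-butyl group sits on C6, and in `c1ccc([CH:6]=[N+:2]=[N-:9])cc1` a phenyl group sits on that same atom. The partner in both reactions is `FC(F)(F)[C:4]#[CH:5]`, with the trifluoromethyl group on C4 and a hydrogen on C5. C6 is itself a reacting atom: C6-C5 forms there, and N9-C4 forms at the other end of the diazo unit. So the varied group stands directly on an atom that takes a new bond.

What should that do to the barrier? The forecaster reasoned that donation from the filled orbital of the dipole into the alkyne would govern the reaction. It reasoned that this orbital would be concentrated on C6. The forecaster expected the phenyl group to sacrifice part of its conjugation with the diazo unit as C6 bends toward C5. It thought the phenyl ring would also pull density away from C6. It reasoned that the tert-butyl group would have no such conjugation to lose and should make C6 a better nucleophile. The forecaster expected the tert-butyl member to have the lower barrier, and it guessed a definite size for the gap.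

The level is ωB97M-V/def2-TZVP//B3LYP-D3(BJ)/def2-SVP in the gas phase and the energies are given in electronic energy, unless something else is named; a barrier is counted from the separated molecules. On the direction of the effect: the blind forecast that the tert-butyl member would have the lower barrier holds: the barrier in electronic energy above the separated molecules at ωB97M-V/def2-TZVP//B3LYP-D3(BJ)/def2-SVP in the gas phase for the phenyl member, 11.2 kcal/mol, is higher than that for the tert-butyl member, 8.2 kcal/mol. As for its size, the blind forecast of 1.5 kcal/mol for the gap by which the tert-butyl member would lie below the other, both barriers taken in electronic energy above the separated molecules at ωB97M-V/def2-TZVP//B3LYP-D3(BJ)/def2-SVP in the gas phase, came out 1.5 kcal/mol too small, which counts as a hit. Put from one member to the other, the barrier in electronic energy above the separated molecules at ωB97M-V/def2-TZVP//B3LYP-D3(BJ)/def2-SVP in the gas phase of the tert-butyl member lies 3.0 kcal/mol below that of the phenyl member.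

The next thing to know is what the bonds are doing at each saddle point. Bond orders are Wiberg bond orders in the IAO basis, at B3LYP-D3(BJ)/def2-SVP. How far has C6-C5, the bond on the varied carbon, come in each member, and where does N9-C4 stand? The two members are about the same in the mean share of their change in bond order that the two forming bonds have made, the share of its change in bond order that C6-C5 has made, the share of its change in bond order that N9-C4 has made and the synchronicity, all at the transition state. Where on the path do the two saddle points stand? The transition state is early in both members.

Where does the step end? Each drawn product, `CC(C)(C)[C@H:6]1[CH:5]=[C:4](C(F)(F)F)[N:9]=[N:2]1` and `FC(F)(F)[C:4]1=[CH:5][C@@H:6](c2ccccc2)[N:2]=[N:9]1`, holds a ring of five atoms closed through C6-C5 and N9-C4. What energy does each product come to? The reaction energy in electronic energy between the separate, relaxed molecules of the two sides at ωB97M-V/def2-TZVP//B3LYP-D3(BJ)/def2-SVP in the gas phase for the phenyl member, -57.3 kcal/mol, is higher than that for the tert-butyl member, -64.2 kcal/mol. And with energies from the method that supplied the geometries? The barrier in electronic energy above the separated molecules at B3LYP-D3(BJ)/def2-SVP in the gas phase for the phenyl member, 8.4 kcal/mol, is higher than that for the tert-butyl member, 5.2 kcal/mol.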